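`[H]/[N:5]=[N+:4](\[C:1]#N)[CH-:3]C`

A cyano group sits on N4 and a methyl group on C3 in the step `[H]/[N:5]=[N+:4](\[C:1]#N)[CH-:3]C>>[H]/[N:5]=[N:4]/[CH:3](C)[C:1]#N`. A carbon-carbon bond forms and a carbon-nitrogen bond breaks: this step and the other members of its class, steps that start from one molecule, taken from a public data set and computed anew, share this pattern of bonds. The class takes in which changing bonds share an atom and leaves out all else in a structure; in size the members go up to 10 non-hydrogen atoms. In the reactant N4 has three neighbours: C1 of the cyano group, C3 and N5. It bears the formal positive charge, and C3 beside it bears the formal negative charge. C3 also holds one hydrogen, and N5, joined to N4 by a double bond, holds one hydrogen as well. The two charges sit on adjacent atoms, and the molecule as a whole is neutral. N4-C1 is the one bond that ties the cyano group to the molecule. C3-C1 forms and N4-C1 breaks, with C1 the atom shared by these two bonds. The cyano group passes from N4 to the neighbouring C3. At the saddle point C1, C3 and N4 form a three-membered ring, and N5 lies outside it. The product carries no formal charges. C3 now bears the cyano group, the methyl group, one hydrogen and N4, and N4 has two neighbours, C3 and N5. Both barriers are electronic energies in the gas phase, counted from the minimum at the reactant end of the path, on geometries from B3LYP-D3(BJ)/def2-SVP. 36.2 kcal/mol at M06-2X/def2-TZVP, 36.0 kcal/mol at ωB97M-V/def2-TZVP: this step's barrier moves by -0.2 kcal/mol between the two. Over 155 steps of the class, computed alike, that change has a median of -0.4 kcal/mol; its middle eight tenths run from -1.3 kcal/mol to +1.2 kcal/mol: this step lies inside that span. A small median move, -0.4 kcal/mol: the allowance is what to mind; the barrier at ωB97M-V/def2-TZVP of a next step computed alike is estimated by its barrier at M06-2X/def2-TZVP with the class's median added, give or take 1.6 kcal/mol: in the class itself that held for eight of ten or more of the steps. This step's own barriers, 36.2 kcal/mol at M06-2X/def2-TZVP and 36.0 kcal/mol at ωB97M-V/def2-TZVP, differ by 0.2 kcal/mol; with the median added the sum reads 35.8 kcal/mol and misses by 0.2 kcal/mol: within the allowance. The 155 steps counted include this step.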